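`C1CC12[CH:9]=[CH:8][CH:1]=[CH:6]2.c1coc(C[CH:3]=[O:2])n1`

The ring in which the bonds change is, at the saddle point, a ring of six reacting atoms: C9, C8, C1, C6, O2 and C3. They belong to this reaction: `C1CC12[CH:9]=[CH:8][CH:1]=[CH:6]2.c1coc(C[CH:3]=[O:2])n1>>c1coc(C[C@@H:3]2[C@H:9]3C4(CC4)[C@H:6]([CH:1]=[CH:8]3)[O:2]2)n1`. The step drawn here, read from left to right, is a hetero-Diels-Alder reaction of a diene with a heterodienophile.

What do the structures say about these atoms? In `[CH:8]1=[CH:9]C2([CH:6]=[CH:1]1)CC2`, C9, C8, C1 and C6 carry two double bonds, C9-C8 and C1-C6, which are linked through C8-C1. A spiro carbon closes the five-membered ring between C9 and C6 and also belongs to a three-membered ring. In `[O:2]=[CH:3]Cc1ncco1`, C3 is the aldehyde carbon, double-bonded to O2. It carries a methylene group that leads to a five-membered ring holding oxygen and nitrogen.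

Which bonds change? Two bonds form, C9-C3 and C6-O2. C3-O2 drops to a single bond, C9-C8 and C1-C6 each drop to a single bond, and C8-C1 rises to a double bond. The spiro carbon then bridges C9 and C6 in the product, `C1=C[C@H]2[C@@H](Cc3ncco3)O[C@@H]1C21CC1`.

Where do the energies of this step come from? The saddle point and the minima on both sides were optimised at B3LYP-D3(BJ)/def2-SVP in the gas phase, and every other level here is a single point on those structures. What does each level do to the barrier, how high is the barrier at each, and what happens to the reaction energy? For all that follows, energies are given in electronic energy at B3LYP-D3(BJ)/def2-SVP in the gas phase and a barrier is counted from the separated molecules, unless something else is named.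

What does a change of basis set alone do to the barrier? Going from B3LYP-D3(BJ)/def2-SVP to B3LYP-D3(BJ)/6-31G(d)//B3LYP-D3(BJ)/def2-SVP, in electronic energy in the gas phase, lowers the barrier, counted from the separated molecules, by 1.1 kcal/mol.

And a change of functional and basis set at once? Going from B3LYP-D3(BJ)/def2-SVP to M06-2X/6-311+G(d,p)//B3LYP-D3(BJ)/def2-SVP, in electronic energy in the gas phase, raises the barrier, counted from the separated molecules, by 3.7 kcal/mol. One level remains, and going from B3LYP-D3(BJ)/def2-SVP to PBE0-D3(BJ)/def2-TZVP//B3LYP-D3(BJ)/def2-SVP, in electronic energy in the gas phase, moves the barrier, counted from the separated molecules, by 0.1 kcal/mol: the two values count as about the same.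

How high is the barrier at each level? With the saddle point and the minima on both sides kept as optimised at B3LYP-D3(BJ)/def2-SVP, the barrier in electronic energy above the separated molecules in the gas phase comes to 15.3 kcal/mol at B3LYP-D3(BJ)/def2-SVP, 14.2 kcal/mol at B3LYP-D3(BJ)/6-31G(d), 19.0 kcal/mol at M06-2X/6-311+G(d,p) and 15.2 kcal/mol at PBE0-D3(BJ)/def2-TZVP.

What lies between the separate molecules and the product? Taking the levels in the same order, the step comes out with a reaction energy of -8.0 kcal/mol at B3LYP-D3(BJ)/def2-SVP in the gas phase, in electronic energy, between the separate, relaxed molecules of the two sides. Next comes a reaction energy of -8.4 kcal/mol at B3LYP-D3(BJ)/6-31G(d)//B3LYP-D3(BJ)/def2-SVP in the gas phase, in electronic energy, between the separate, relaxed molecules of the two sides. Then comes a reaction energy of -9.7 kcal/mol at M06-2X/6-311+G(d,p)//B3LYP-D3(BJ)/def2-SVP in the gas phase, in electronic energy, between the separate, relaxed molecules of the two sides. The last of the four is a reaction energy of -11.6 kcal/mol at PBE0-D3(BJ)/def2-TZVP//B3LYP-D3(BJ)/def2-SVP in the gas phase, in electronic energy, between the separate, relaxed molecules of the two sides.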